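On the left of `CO[C:5](=[CH2:6])[N-:4][N+:3]#[C:7]c1cccc([N+](=O)[O-])c1>>CO[C:5]1=[N:4][N:3]=[C:7](c2cccc([N+](=O)[O-])c2)[CH2:6]1`, a methoxy group sits on C5, which also carries the methylene end C6, and a phenyl ring with a meta nitro group sits on C7. Between these two carbons runs a chain of two nitrogens: N4 bears the formal negative charge and is bonded to C5, while N3 bears the formal positive charge and is triply bonded to C7.

As drawn, from left to right, this step is a 1,5-electrocyclisation of an N-vinyl nitrile imine.

The two ends of the chain have to meet: C7-C6 forms. The product `CO[C:5]1=[N:4][N:3]=[C:7](c2cccc([N+](=O)[O-])c2)[CH2:6]1` contains a five-membered ring, and the methoxy group and the nitrophenyl ring remain on it. As drawn, N4-C5 rises to a double bond and C5-C6 drops to a single bond, while C7-N3, triple on the left, stands double on the right. N4-N3 is drawn single on both sides. The drawings leave several matters open, and the calculation has to settle them.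

For this purpose, by bond order is meant the Wiberg bond order in the IAO basis, by charge the IAO charge, at B3LYP-D3(BJ)/def2-SVP. How close have the two carbons come at the saddle point, and how much of the new bond exists there? The optimised structure has C7-C6 measuring 2.51 Å at the transition state, to be set beside C7-C6 measuring 1.51 Å at the product end of the path. In terms of bonding, the saddle point has C7-C6 with a bond order of 0.28 at the transition state, and C7-C6 has made 24% of its change in bond order.

What has happened meanwhile in the chain between the two carbons? On the side of C5, the calculation has N4-C5 with a bond order of 1.23 and C5-C6 with a bond order of 1.50. On the side of the nitrogens, the saddle point has N4-N3 with a bond order of 1.37 and C7-N3 with a bond order of 2.00.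

Does charge pass between the two carbons on the way to the saddle point? At the methylene end, the calculation finds C6 with a charge of -0.43 e at the reactant end of the path and C6 with a charge of -0.42 e at the transition state. At the other end of the new bond stands C7 with a charge of 0.05 e at the reactant end of the path, beside C7 with a charge of 0.04 e at the transition state.

Where between reactant and product does this structure lie? The transition state is early. How is the reorganisation spread along the path? Along the path the bonds change in one stage.

That leaves the energies. Here, unless something else is named, an energy here is a free energy (low modes after Grimme, 1 M) at ωB97M-V/def2-TZVP on geometries from B3LYP-D3(BJ)/def2-SVP in the gas phase and a barrier is counted from the minimum at the reactant end of the path. How high is the climb to the ring closure? The step requires an 11.0 kcal/mol barrier in free energy (low modes after Grimme, 1 M) above the minimum at the reactant end of the path at ωB97M-V/def2-TZVP//B3LYP-D3(BJ)/def2-SVP in the gas phase. And where does the step end? Its two ends are separated by a reaction energy of -55.9 kcal/mol in free energy (low modes after Grimme, 1 M) between the minima at the two ends of the path at ωB97M-V/def2-TZVP//B3LYP-D3(BJ)/def2-SVP in the gas phase.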